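`CC(=O)/[CH:7]=[N+:6](/C)[O-:1].COC(=O)CC[C:2]#[CH:8]`

The bonds to make are C7-C8 and O1-C2, in this reaction: `CC(=O)/[CH:7]=[N+:6](/C)[O-:1].COC(=O)CC[C:2]#[CH:8]>>COC(=O)CC[C:2]1=[CH:8][C@H:7](C(C)=O)[N:6](C)[O:1]1`. As drawn, from left to right, this step is a 1,3-dipolar cycloaddition of a nitrone to an alkyne. C7 carries the acetyl group and is double-bonded to N6, which also holds a methyl group and O1. On the other partner, C2 carries the chain that ends in the methyl ester, and C8 is the terminal carbon with its hydrogen. Two bonds form and none is drawn as breaking. C7-N6 drops to a single bond. C8-C2, triple in the reactant, stands as a double bond in the product. The product has a five-membered ring built from O1, C2, C8, C7 and N6.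

The saddle point and the minima on both sides were optimised at B3LYP-D3(BJ)/def2-SVP, and at that saddle point the reacting atoms form a ring of five atoms. Every other level here is a single point on those geometries. How high is the barrier? How much does that number depend on the level used for the energy? And what happens to the reaction energy from level to level?

Unless something else is named, barriers are counted from the separated molecules and given in electronic energy, in the gas phase, at B3LYP-D3(BJ)/def2-SVP.

Shifts come first, taking one functional name after another. From B3LYP-D3(BJ)/def2-SVP to B3LYP/6-31G(d)//B3LYP-D3(BJ)/def2-SVP the barrier, counted from the separated molecules, rises by 10.6 kcal/mol; both barriers are in electronic energy in the gas phase. Keeping that name and taking the other basis set, from B3LYP-D3(BJ)/def2-SVP to B3LYP/def2-SVP//B3LYP-D3(BJ)/def2-SVP the barrier, counted from the separated molecules, rises by 11.2 kcal/mol; both barriers are in electronic energy in the gas phase. For the next functional name, from B3LYP-D3(BJ)/def2-SVP to PBE0-D3(BJ)/def2-TZVP//B3LYP-D3(BJ)/def2-SVP the barrier, counted from the separated molecules, rises by 4.3 kcal/mol; both barriers are in electronic energy in the gas phase. The remaining name comes with two basis sets. On the first of them, from B3LYP-D3(BJ)/def2-SVP to ωB97X-D/def2-SVP//B3LYP-D3(BJ)/def2-SVP the barrier, counted from the separated molecules, rises by 3.2 kcal/mol; both barriers are in electronic energy in the gas phase. On the second, from B3LYP-D3(BJ)/def2-SVP to ωB97X-D/def2-TZVP//B3LYP-D3(BJ)/def2-SVP the barrier, counted from the separated molecules, rises by 8.6 kcal/mol; both barriers are in electronic energy in the gas phase.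

Now the barriers themselves, in the same order, with the geometry's own level in front: the barrier in electronic energy above the separated molecules in the gas phase, always with the saddle point and the minima on both sides as optimised at B3LYP-D3(BJ)/def2-SVP, comes to 5.6 kcal/mol at B3LYP-D3(BJ)/def2-SVP, 16.2 kcal/mol at B3LYP/6-31G(d), 16.8 kcal/mol at B3LYP/def2-SVP, 9.9 kcal/mol at PBE0-D3(BJ)/def2-TZVP, 8.8 kcal/mol at ωB97X-D/def2-SVP and 14.2 kcal/mol at ωB97X-D/def2-TZVP.

The energy of the whole step goes through the levels in that order too. The geometry's own level gives a reaction energy of -50.7 kcal/mol between the separate, relaxed molecules of the two sides, in electronic energy at B3LYP-D3(BJ)/def2-SVP in the gas phase. The next single point has a reaction energy of -41.5 kcal/mol between the separate, relaxed molecules of the two sides, in electronic energy at B3LYP/6-31G(d)//B3LYP-D3(BJ)/def2-SVP in the gas phase. Its partner with the other basis set has a reaction energy of -40.0 kcal/mol between the separate, relaxed molecules of the two sides, in electronic energy at B3LYP/def2-SVP//B3LYP-D3(BJ)/def2-SVP in the gas phase. For the next functional name the calculation gives a reaction energy of -51.5 kcal/mol between the separate, relaxed molecules of the two sides, in electronic energy at PBE0-D3(BJ)/def2-TZVP//B3LYP-D3(BJ)/def2-SVP in the gas phase. The remaining name, on its two basis sets, has a reaction energy of -56.3 kcal/mol between the separate, relaxed molecules of the two sides, in electronic energy at ωB97X-D/def2-SVP//B3LYP-D3(BJ)/def2-SVP in the gas phase and a reaction energy of -48.9 kcal/mol between the separate, relaxed molecules of the two sides, in electronic energy at ωB97X-D/def2-TZVP//B3LYP-D3(BJ)/def2-SVP in the gas phase.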